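The step is drawn as `CCC[C:6]#[N+:9][CH-:4][C:10](C)=[C:3](C)[CH3:7]>>CCC/[CH:6]=[N:9]/[CH:4]=[C:10](/C)[C:3](C)=[CH2:7]`. On the left, C6 carries a propyl chain and is triple-bonded to N9, which bears the formal positive charge. N9 is joined to C4, a carbon with one hydrogen and the formal negative charge. C4 is bonded to C10, which carries a methyl group and is double-bonded to C3. C3 holds two methyl groups, and one of them is C7, the carbon that bears H7. On the right, the former H7 is bonded to C6 and C7 has become a terminal methylene end.

As drawn, from left to right, this step is a [1,6] shift of hydrogen from a methyl group, cis to the dipole on the far carbon of the vinyl group, to the nitrile carbon of a C-vinyl nitrile ylide, giving a 2-azatriene.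

The H7-C7 bond breaks and the H7-C6 bond forms in the same step. C7-C3 rises to a double bond, C10-C4 rises to a double bond, C3-C10 drops to a single bond, and C6-N9 drops from a triple to a double bond. The saddle point of this step and the minima on both sides were optimised at B3LYP-D3(BJ)/def2-SVP, and every other level named here is a single point on those geometries. Two questions stay open. How high is the barrier at each level, and what reaction energy does each level give?

Energies are given in electronic energy at B3LYP-D3(BJ)/def2-SVP in the gas phase and a barrier is counted from the reactant at its lowest located minimum, unless something else is named. How high, then, is the barrier for this hydrogen shift at each level? On the geometries optimised at B3LYP-D3(BJ)/def2-SVP, the saddle point's and those of the minima on both sides, the barrier in electronic energy above the reactant at its lowest located minimum in the gas phase comes to 11.0 kcal/mol at B3LYP-D3(BJ)/def2-SVP, 12.6 kcal/mol at B3LYP-D3(BJ)/def2-TZVP, 14.8 kcal/mol at M06-2X/def2-TZVP, 9.6 kcal/mol at PBE0-D3(BJ)/def2-SVP, 10.9 kcal/mol at PBE0-D3(BJ)/def2-TZVP and 11.9 kcal/mol at ωB97X-D/6-311+G(d,p).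

Now the product end of the path. For the level of the geometry, the calculation assigns the step a reaction energy of -23.0 kcal/mol at B3LYP-D3(BJ)/def2-SVP in the gas phase, in electronic energy, between the reactant and the product, each at its lowest located minimum. The first two single points in the series give a reaction energy of -23.4 kcal/mol at B3LYP-D3(BJ)/def2-TZVP//B3LYP-D3(BJ)/def2-SVP in the gas phase, in electronic energy, between the reactant and the product, each at its lowest located minimum and a reaction energy of -25.9 kcal/mol at M06-2X/def2-TZVP//B3LYP-D3(BJ)/def2-SVP in the gas phase, in electronic energy, between the reactant and the product, each at its lowest located minimum. The next pair gives a reaction energy of -22.8 kcal/mol at PBE0-D3(BJ)/def2-SVP//B3LYP-D3(BJ)/def2-SVP in the gas phase, in electronic energy, between the reactant and the product, each at its lowest located minimum and a reaction energy of -23.5 kcal/mol at PBE0-D3(BJ)/def2-TZVP//B3LYP-D3(BJ)/def2-SVP in the gas phase, in electronic energy, between the reactant and the product, each at its lowest located minimum. The series closes with a reaction energy of -25.6 kcal/mol at ωB97X-D/6-311+G(d,p)//B3LYP-D3(BJ)/def2-SVP in the gas phase, in electronic energy, between the reactant and the product, each at its lowest located minimum.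

How far does the barrier at each single point lie from the value at the level of the geometry? The levels are taken here in the same order. For the first single point, with B3LYP-D3(BJ)/def2-SVP as the reference, B3LYP-D3(BJ)/def2-TZVP//B3LYP-D3(BJ)/def2-SVP gives a barrier, counted from the reactant at its lowest located minimum, that is 1.6 kcal/mol higher, in electronic energy in the gas phase. For the second, with B3LYP-D3(BJ)/def2-SVP as the reference, M06-2X/def2-TZVP//B3LYP-D3(BJ)/def2-SVP gives a barrier, counted from the reactant at its lowest located minimum, that is 3.8 kcal/mol higher, in electronic energy in the gas phase. In the third case, with B3LYP-D3(BJ)/def2-SVP as the reference, PBE0-D3(BJ)/def2-SVP//B3LYP-D3(BJ)/def2-SVP gives a barrier, counted from the reactant at its lowest located minimum, that is 1.4 kcal/mol lower, in electronic energy in the gas phase. For the fourth, with B3LYP-D3(BJ)/def2-SVP as the reference, PBE0-D3(BJ)/def2-TZVP//B3LYP-D3(BJ)/def2-SVP moves the barrier, counted from the reactant at its lowest located minimum, by no more than 0.1 kcal/mol, in electronic energy in the gas phase: the two values count as about the same. For the fifth and final single point, with B3LYP-D3(BJ)/def2-SVP as the reference, ωB97X-D/6-311+G(d,p)//B3LYP-D3(BJ)/def2-SVP moves the barrier, counted from the reactant at its lowest located minimum, by no more than 0.9 kcal/mol, in electronic energy in the gas phase: the two values count as about the same.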